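Start with what the drawing shows, and trust nothing else yet: `F[C:1](=[CH2:7])[CH2:2][CH2:5][C:9](c1ccccc1)=[CH2:4]>>F[C:1]([CH2:7][CH2:4][C:9](c1ccccc1)=[CH2:5])=[CH2:2]`. Fluorine sits on C1, which carries the double bond to C7 and the single bond to C2. A phenyl group sits on C9, which carries the double bond to C4 and the single bond to C5. C2 and C5 are methylene carbons joined to each other, and C7 and C4 are methylene ends.

As drawn, from left to right, this step is a Cope rearrangement. The molecules on the two sides of this step are the same, though atoms have changed places: the step is degenerate.

What has to change? C7-C4 forms and C2-C5 breaks. C1-C2 rises to a double bond and C5-C9 rises to a double bond, while C7-C1 drops to a single bond and C9-C4 drops to a single bond.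

Where do the structures behind any energy come from? The saddle point and the minima on both sides were optimised at B3LYP-D3(BJ)/def2-SVP. At the saddle point the reacting atoms form a ring of six atoms, lying roughly as in the boat form of cyclohexane. Three things remain open. How high is the barrier, what is the reaction energy, and how far do these numbers differ from level to level?

Energies are given in electronic energy at B3LYP-D3(BJ)/def2-SVP in the gas phase and a barrier is counted from the reactant at its lowest located minimum, unless something else is named.

How high, then? The calculation gives a 39.1 kcal/mol barrier above the reactant at its lowest located minimum, in electronic energy at B3LYP-D3(BJ)/def2-SVP in the gas phase. The other quantity comes out as a 0.0 kcal/mol reaction energy between the reactant and the product, each at its lowest located minimum, in electronic energy at B3LYP-D3(BJ)/def2-SVP in the gas phase.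

Is that barrier tied to the basis set? Every further level here is a single point on the same geometries. With the functional kept and the basis set changed, those geometries yield a 39.1 kcal/mol barrier above the reactant at its lowest located minimum, in electronic energy at B3LYP-D3(BJ)/def2-TZVP//B3LYP-D3(BJ)/def2-SVP in the gas phase, beside a 0.0 kcal/mol reaction energy between the reactant and the product, each at its lowest located minimum, in electronic energy at B3LYP-D3(BJ)/def2-TZVP//B3LYP-D3(BJ)/def2-SVP in the gas phase. In electronic energy in the gas phase, the change from B3LYP-D3(BJ)/def2-SVP to B3LYP-D3(BJ)/def2-TZVP//B3LYP-D3(BJ)/def2-SVP moves the barrier, counted from the reactant at its lowest located minimum, by 0.0 kcal/mol: the two values count as about the same.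

What of B3LYP/6-31G(d)? Those geometries now return a 41.0 kcal/mol barrier above the reactant at its lowest located minimum, in electronic energy at B3LYP/6-31G(d)//B3LYP-D3(BJ)/def2-SVP in the gas phase, beside a 0.0 kcal/mol reaction energy between the reactant and the product, each at its lowest located minimum, in electronic energy at B3LYP/6-31G(d)//B3LYP-D3(BJ)/def2-SVP in the gas phase. In electronic energy in the gas phase, the change from B3LYP-D3(BJ)/def2-SVP to B3LYP/6-31G(d)//B3LYP-D3(BJ)/def2-SVP raises the barrier, counted from the reactant at its lowest located minimum, by 1.9 kcal/mol.

A sceptic asks next about another functional: what of PBE0-D3(BJ)/def2-TZVP? Here the same geometries yield a 40.9 kcal/mol barrier above the reactant at its lowest located minimum, in electronic energy at PBE0-D3(BJ)/def2-TZVP//B3LYP-D3(BJ)/def2-SVP in the gas phase, beside a 0.0 kcal/mol reaction energy between the reactant and the product, each at its lowest located minimum, in electronic energy at PBE0-D3(BJ)/def2-TZVP//B3LYP-D3(BJ)/def2-SVP in the gas phase. In electronic energy in the gas phase, the change from B3LYP-D3(BJ)/def2-SVP to PBE0-D3(BJ)/def2-TZVP//B3LYP-D3(BJ)/def2-SVP raises the barrier, counted from the reactant at its lowest located minimum, by 1.8 kcal/mol.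

One level remains to be asked about: what of ωB97X-D/6-311+G(d,p)? The same geometries now return a 46.3 kcal/mol barrier above the reactant at its lowest located minimum, in electronic energy at ωB97X-D/6-311+G(d,p)//B3LYP-D3(BJ)/def2-SVP in the gas phase, beside a 0.0 kcal/mol reaction energy between the reactant and the product, each at its lowest located minimum, in electronic energy at ωB97X-D/6-311+G(d,p)//B3LYP-D3(BJ)/def2-SVP in the gas phase. In electronic energy in the gas phase, the change from B3LYP-D3(BJ)/def2-SVP to ωB97X-D/6-311+G(d,p)//B3LYP-D3(BJ)/def2-SVP raises the barrier, counted from the reactant at its lowest located minimum, by 7.2 kcal/mol.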